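Question: in `Cl/[CH:6]=[CH:2]\[CH2:1][N:5]=[N+:4]=[N-:3]>>Cl[C@@H:6]([N:3]=[N+:4]=[N-:5])[CH:2]=[CH2:1]`, which bonds change between which atoms, and how far does the computed barrier of this step shift? As drawn, from left to right, this step is a [3,3]-sigmatropic shift of an allylic azide (Winstein rearrangement). In the reactant `[N-:3]=[N+:4]=[N:5][CH2:1]/[CH:2]=[CH:6]\Cl`, C1 is a methylene carbon bearing the azide group through N5, and that azide chain runs on through N4 to the terminal N3. C1 is bonded to C2, and C2 is double-bonded to C6, which bears a chlorine atom and a hydrogen. In the product `[CH2:1]=[CH:2][C@@H:6](Cl)[N:3]=[N+:4]=[N-:5]`, C6 is a stereocentre bearing chlorine, hydrogen, C2 and the azide group through N3, and C2 and C1 make up a vinyl group with C1 as its methylene end. N3-C6 forms and N5-C1 breaks. C1-C2 rises to a double bond. C2-C6 drops to a single bond. Barriers are told in electronic energy, at B3LYP-D3(BJ)/def2-SVP; nothing was optimised in a solvent model: the gas-phase geometries are kept, and the energy in such a model is computed on them as they are; the zero of every barrier is the reactant at its lowest located minimum. For this step a barrier of 28.4 kcal/mol in the gas phase stands beside one of 27.0 kcal/mol in a conductor-like polarizable continuum model of acetonitrile, a shift of -1.4 kcal/mol with the change of medium. With 140 steps of this class counted, a median shift of -1.7 kcal/mol is found, and a span of -2.6 kcal/mol to -0.7 kcal/mol for eight of ten; this step, itself counted, lies within that span. As for a further step of this class, take 1.7 kcal/mol off its barrier in the gas phase to estimate the one in the conductor-like model of acetonitrile; that estimate has a margin of 1.0 kcal/mol, the span's greatest distance from the median; the margin tells how well the one medium's barrier can stand in for the other's, nothing on the continuum model's accuracy; more than half of the median shift is margin here (1.0 kcal/mol of 1.7 kcal/mol): the direction carries to a further step, the size much less so. Worked through for this step, 28.4 kcal/mol less 1.7 kcal/mol equals 26.7 kcal/mol, while the conductor-like model of acetonitrile gives 27.0 kcal/mol; the two lie 0.3 kcal/mol apart, inside the margin; the barrier in the gas phase, left as it is, lies 1.4 kcal/mol from the value computed in the conductor-like model of acetonitrile.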